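Which bonds have to be made, and which broken? Read the labels in `C[C:7]([CH:8]=[CH2:1])=[CH2:6].O=C1C=C(F)C(=O)[CH:4]=[CH:9]1>>C[C:7]1=[CH:8][CH2:1][C@@H:9]2C(=O)C=C(F)C(=O)[C@@H:4]2[CH2:6]1`: C1-C9 and C6-C4 are the two to make, and four bonds already present change their order. The step drawn here, read from left to right, is a Diels-Alder reaction.

What is the left-hand molecule? It is isoprene, `C[C:7]([CH:8]=[CH2:1])=[CH2:6]`, a chain of four carbons in the order C1, C8, C7, C6, with the double bonds C1-C8 and C7-C6 and the single bond C8-C7 between them. C7 carries a methyl group, C8 carries one hydrogen, and C1 and C6 are methylene ends.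

And the partner? It is `O=C1C=C(F)C(=O)[CH:4]=[CH:9]1`, a six-membered ring with two carbonyl groups opposite each other and two carbon-carbon double bonds. C9-C4 is one of these double bonds. C9 and C4 each bear one hydrogen, and each is bonded to a carbonyl carbon. The other double bond carries the fluorine, on the carbon next to the carbonyl group that C4 is bonded to, so C4 and C9 have different surroundings.

Which end goes to which carbon? C1 closes onto C9, and C6 closes onto C4. What happens to the old bonds? C8-C7 rises to a double bond, while C1-C8, C7-C6 and C9-C4 each drop to a single bond. The transition state is endo, with the reacting atoms in a ring of six.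

The product, `C[C:7]1=[CH:8][CH2:1][C@@H:9]2C(=O)C=C(F)C(=O)[C@@H:4]2[CH2:6]1`, has a new six-membered ring, fused to the old ring at C9 and C4. That new ring holds its one double bond between C7 and C8, C7 keeps its methyl group, and C9 and C4 are now stereocentres, each bearing one hydrogen.

Electronic energies in the gas phase, barriers from the separated molecules; both levels on geometries from B3LYP-D3(BJ)/def2-SVP. 4.8 kcal/mol at B3LYP-D3(BJ)/def2-SVP, 9.1 kcal/mol at B3LYP-D3(BJ)/def2-TZVP: this step's barrier moves by +4.3 kcal/mol between the two. Among the 3,831 steps of its class computed alike the median move is +4.1 kcal/mol; between +3.3 kcal/mol and +5.1 kcal/mol lie eight of ten: this step lies inside that span. The barrier at B3LYP-D3(BJ)/def2-SVP with the class's median added came within 1.0 kcal/mol of the barrier at B3LYP-D3(BJ)/def2-TZVP in eight of ten or more of these steps: allow for as much on a next step of the class. For this step the sum is 8.9 kcal/mol and the barrier at B3LYP-D3(BJ)/def2-TZVP 9.1 kcal/mol: 0.2 kcal/mol apart, within the allowance.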